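Notes to self on one step, so I can rerun it in my head later: `C[C:4](C)=[N+:6]=[N-:7].C/[CH:1]=[CH:2]\C1OCCO1>>C[C:4]1(C)[N:6]=[N:7][C@H:1](C)[C@@H:2]1C1OCCO1`.

The forecaster thought at once of the two methyl groups on C4, which should raise the electron density there and should make that carbon the nucleophilic end of the dipole.

The step drawn here, read from left to right, is a 1,3-dipolar cycloaddition of a diazo compound to an alkene.

Partner A is `C[C:4](C)=[N+:6]=[N-:7]`, which bears C4, N6 and N7, and partner B is `C/[CH:1]=[CH:2]\C1OCCO1`, which bears C1 and C2.

Reading the drawing: C4 is bonded to N6, and N6 is bonded to the terminal N7. The alkene carbon C1 bears a methyl group, and C2 bears the dioxolane ring with its two oxygens. Two bonds form, C4-C2 and N7-C1. C4-N6 drops to a single bond, and C2-C1 drops to a single bond. The product has a five-membered ring with two adjacent nitrogens in it.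

The forecaster reasoned that the two acetal oxygens would pull electron density inductively and would make C2 the more electrophilic end of the alkene, a ranking that is probably mistaken, since such a pull usually makes the far carbon, C1, the more electrophilic one. It reasoned that N7 would be the weaker end of the dipole and would bond to C1 later. It expected C4-C2 to be shorter than N7-C1 at the transition state. Neither new bond was expected to be close to its final length. The forecaster judged that the transition state would therefore sit in the central region of the path.

For the barrier, the forecaster reasoned that the alkene would be unactivated apart from the mild pull of the acetal. The methyl groups on C4 should help by making the dipole more reactive. It reasoned that the complex of the two molecules would already have paid part of the cost of organising them. The forecaster inferred a barrier from these points and pictured each forming bond at its own distance.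

Now the calculation itself. The setting, unless another is named: free energy (low modes after Grimme, 1 M), ωB97M-V/def2-TZVP//B3LYP-D3(BJ)/def2-SVP, the gas phase, with a barrier measured from the complex of the two partners. The path has a single stage. The computed path carries a reaction energy of -32.7 kcal/mol in free energy (low modes after Grimme, 1 M) between the minima at the two ends of the path at ωB97M-V/def2-TZVP//B3LYP-D3(BJ)/def2-SVP in the gas phase. Getting across it takes a barrier that comes to 19.0 kcal/mol in free energy (low modes after Grimme, 1 M) above the complex of the two partners at ωB97M-V/def2-TZVP//B3LYP-D3(BJ)/def2-SVP in the gas phase. The blind forecast of 27.0 kcal/mol for the barrier in free energy (low modes after Grimme, 1 M) above the complex of the two partners at ωB97M-V/def2-TZVP//B3LYP-D3(BJ)/def2-SVP in the gas phase was 8.0 kcal/mol too high.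

On the orbital side, the calculation has a gap of 5.6 eV from the HOMO of partner A to the LUMO of partner B at B3LYP-D3(BJ)/def2-SVP, beside a gap of 5.8 eV from the HOMO of partner B to the LUMO of partner A at B3LYP-D3(BJ)/def2-SVP.

Geometry next, one forming bond at a time. The optimised structure has C4-C2 at 2.31 Å at the transition state, and the path goes on to C4-C2 at 1.55 Å at the product end of the path. The blind forecast of 2.25 Å for C4-C2 at the transition state was 0.06 Å too short, which counts as a hit.

For the other forming bond, the computed geometry has N7-C1 at 2.24 Å, and the path goes on to N7-C1 at 1.49 Å at the product end of the path. The blind forecast of 2.50 Å for N7-C1 at the transition state was 0.26 Å too long. The guess that C4-C2 would be shorter than N7-C1 at the transition state does not hold.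

Then the electrons. The charges are IAO charges and the bond orders are of Wiberg's kind, in the IAO basis, at B3LYP-D3(BJ)/def2-SVP. Charge crosses between the molecules: partner A has given up 0.09 e of charge at the transition state, and partner B has taken up 0.09 e of charge at the transition state.

Bond orders tell how far each change has got. The bond order of C4-C2 at the transition state, 0.31, and that of N7-C1, 0.31, are about the same. The drawn double bonds of the partners stand at a bond order of 1.26 for C4-N6 at the transition state and a bond order of 1.55 for C2-C1. C4-C2 has covered 33% of the way to its product bond order, and N7-C1 has covered 31% of the way to its product bond order. Along the path C4-C2 and N7-C1 change together. The two forming bonds have made 32% of their change in bond order on average at the transition state. The blind forecast that the transition state would be central does not hold: the transition state is early.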